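Start with the bonds that have to change in this reaction: `CO[CH:9]=[C:5]=O.CC[C:8](C)=[C:7]=O>>CC[C@:8]1(C)[C:5](=O)[C@H:9](OC)[C:7]1=O`. Which bonds are new? Two bonds form, C9-C7 and C5-C8. Which bonds are already there and change? C9-C5 drops to a single bond, and C8-C7 drops to a single bond. No bond breaks outright in the drawing. Follow the atoms round and you can see that C8, C5, C9 and C7 close a ring of four carbons, with C5 and C7 facing each other as carbonyl carbons. C9 keeps its hydrogen and its methoxy group, and C8 keeps its methyl and ethyl groups.

As drawn, from left to right, this step is a [2+2] cycloaddition of two ketenes to a cyclobutane-1,3-dione.

The saddle point and the minima on both sides were optimised at B3LYP-D3(BJ)/def2-SVP, and every other level in this case is a single point on those geometries. That leaves you with two open questions. How high is this saddle point above the starting molecules? And how far does that number differ from one level to the next?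

You need one convention for what comes now: unless something else is named, an energy here is an electronic energy at B3LYP-D3(BJ)/def2-SVP in the gas phase, and a barrier is counted from the separated molecules. On that footing, the calculation gives a barrier of 13.0 kcal/mol in electronic energy above the separated molecules at B3LYP-D3(BJ)/def2-SVP in the gas phase. Now keep the geometries and take the single points, starting with M06-2X and its two basis sets. The first of them yields a barrier of 15.2 kcal/mol in electronic energy above the separated molecules at M06-2X/6-31G(d)//B3LYP-D3(BJ)/def2-SVP in the gas phase. The second one yields a barrier of 16.6 kcal/mol in electronic energy above the separated molecules at M06-2X/6-311+G(d,p)//B3LYP-D3(BJ)/def2-SVP in the gas phase. What remains? One more functional, with its own basis set, and there you find a barrier of 18.0 kcal/mol in electronic energy above the separated molecules at ωB97M-V/def2-TZVP//B3LYP-D3(BJ)/def2-SVP in the gas phase.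

What about the product side? Take the levels in the same order. You start from a reaction energy of -36.4 kcal/mol in electronic energy between the separate, relaxed molecules of the two sides at B3LYP-D3(BJ)/def2-SVP in the gas phase. Next on the list stands a reaction energy of -39.9 kcal/mol in electronic energy between the separate, relaxed molecules of the two sides at M06-2X/6-31G(d)//B3LYP-D3(BJ)/def2-SVP in the gas phase. The M06-2X single point with the other basis set comes to a reaction energy of -35.9 kcal/mol in electronic energy between the separate, relaxed molecules of the two sides at M06-2X/6-311+G(d,p)//B3LYP-D3(BJ)/def2-SVP in the gas phase. The last entry is a reaction energy of -37.0 kcal/mol in electronic energy between the separate, relaxed molecules of the two sides at ωB97M-V/def2-TZVP//B3LYP-D3(BJ)/def2-SVP in the gas phase.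

Now return to the saddle point and set each barrier against the geometry's own level, keeping the same order. Going from B3LYP-D3(BJ)/def2-SVP to M06-2X/6-31G(d)//B3LYP-D3(BJ)/def2-SVP, in electronic energy in the gas phase, raises the barrier, counted from the separated molecules, by 2.2 kcal/mol. Next, going from B3LYP-D3(BJ)/def2-SVP to M06-2X/6-311+G(d,p)//B3LYP-D3(BJ)/def2-SVP, in electronic energy in the gas phase, raises the barrier, counted from the separated molecules, by 3.6 kcal/mol. And for the remaining level, going from B3LYP-D3(BJ)/def2-SVP to ωB97M-V/def2-TZVP//B3LYP-D3(BJ)/def2-SVP, in electronic energy in the gas phase, raises the barrier, counted from the separated molecules, by 5.1 kcal/mol.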